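In `F/[C:3]([CH+][CH:6]=[CH2:5])=[CH:7]\F>>F[C:3]1=C[CH+:6][CH2:5][C@@H:7]1F`, the bond to be made is C5-C7, while C5-C6 and C3-C7 each drop to a single bond; no bond breaks. The step drawn here, read from left to right, is a 4 pi electrocyclic ring closure of a pentadienyl cation. The reactant is an open chain of five carbon atoms with a formal positive charge. The chain runs from C5, a methylene end, through C6 and an unlabelled methine carbon to C3, and it ends at C7. As drawn, C5 and C6 share one double bond and C3 and C7 share the other. The formal charge stands on the unlabelled methine carbon, which is bonded to both C6 and C3. C6 carries one hydrogen atom. C3 carries one fluorine atom and no hydrogen. C7 carries one fluorine atom and one hydrogen atom. The drawn geometry of the C3-C7 double bond places the two fluorine atoms on the same side. The atoms that have to meet are therefore C5, which bears only hydrogen, and C7, which bears fluorine. C5-C7 joins the two ends of the chain, so a ring closes. The product is a five-membered carbocyclic cation, and its new features are the C5-C7 bond, a double bond between C3 and the unlabelled methine carbon, and the formal charge on C6. C5 is now a ring methylene, and C7 is a ring stereocentre bearing fluorine and hydrogen, with its configuration specified in the drawing. Gas phase, electronic energies, barriers from the reactant at its lowest located minimum; the geometries come from B3LYP-D3(BJ)/def2-SVP. This step's barrier reads 14.1 kcal/mol at B3LYP-D3(BJ)/def2-SVP and 11.1 kcal/mol at ωB97M-V/def2-TZVP, a move by -3.0 kcal/mol. Eight of ten of the 188 steps of its class computed alike show a move between -4.1 kcal/mol and -0.4 kcal/mol, with a median of -2.1 kcal/mol: this step lies inside that span. For a next step of this class computed alike: add the class's median to the barrier at B3LYP-D3(BJ)/def2-SVP and allow for 2.0 kcal/mol: in eight of ten or more of these steps the sum lay that near the barrier at ωB97M-V/def2-TZVP. On this step itself 14.1 kcal/mol with the median added gives 12.0 kcal/mol, 0.9 kcal/mol from the 11.1 kcal/mol at ωB97M-V/def2-TZVP: within that allowance; without the median added the miss is 3.0 kcal/mol; this step is one of the 188 steps counted.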